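`C[C:1](=[CH2:7])[C:4](F)=[CH2:3].FC(F)(F)[CH:8]=[O:5]`

Start with the bonds, class. Two bonds form, C3-C8 and C7-O5, and they join the diene `[CH2:7]=[C:1](C)[C:4](=[CH2:3])F` to an aldehyde. Inside the diene, C3-C4 drops to a single bond, C1-C7 drops to a single bond, and C4-C1 rises to a double bond. In the aldehyde, C8-O5 drops to a single bond. The reacting atoms form a ring of six atoms at the transition state, and both members are endo.

What is changed? Only the group on C8. You begin with the trifluoromethyl member, whose aldehyde is `[O:5]=[CH:8]C(F)(F)F`, and then take the methyl member, whose aldehyde is `C[CH:8]=[O:5]`. Where does the group sit? Directly on C8, an atom that takes up a new bond, and next to O5, which takes up the other one. The diene is the same molecule in both.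

That leaves you with questions. How high is each barrier? How long is each new bond at each transition state? How evenly do the bonds change? Where does each step end?

Energies need a convention, and you hear it once: what follows is electronic energy at ωB97M-V/def2-TZVP on geometries from B3LYP-D3(BJ)/def2-SVP in the gas phase wherever nothing else is named, with each barrier counted from the separated molecules. Now the barriers: from the methyl member to the trifluoromethyl member the barrier in electronic energy above the separated molecules at ωB97M-V/def2-TZVP//B3LYP-D3(BJ)/def2-SVP in the gas phase goes down by 10.3 kcal/mol, from 26.0 kcal/mol to 15.7 kcal/mol.

Look next at the two transition states, one bond at a time. The group stands on C8. The bond to ask about is C3-C8. In the optimised structures, C3-C8 at the transition state of the methyl member, 2.01 Å, is longer than that bond at the transition state of the trifluoromethyl member, 1.97 Å. What about the bond at the oxygen end? There C7-O5 at the transition state of the trifluoromethyl member, 2.20 Å, is longer than that bond at the transition state of the methyl member, 2.05 Å.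

Lengths are one yardstick, bond orders another, and the bond orders are of Wiberg's kind, in the IAO basis, at B3LYP-D3(BJ)/def2-SVP. Which new bond has come further in the trifluoromethyl member? By this yardstick, at the transition state of the trifluoromethyl member, C7-O5 is less advanced than C3-C8. How evenly do the bonds change? The calculation finds that the synchronicity at the transition state of the methyl member, 0.83, is larger than that at the transition state of the trifluoromethyl member, 0.70. And the average advance of the two new bonds? Here the mean share of their change in bond order that the two forming bonds have made at the transition state of the methyl member, 42%, and that at the transition state of the trifluoromethyl member, 38%, are about the same. As for position along the path, the transition state of the trifluoromethyl member is early, while the transition state of the methyl member is central.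

Where does each step end? At the product side, the reaction energy in electronic energy between the separate, relaxed molecules of the two sides at ωB97M-V/def2-TZVP//B3LYP-D3(BJ)/def2-SVP in the gas phase for the methyl member, -27.7 kcal/mol, is higher than that for the trifluoromethyl member, -36.0 kcal/mol.

And the bond lengths at the transition state, against the barrier? In this pair the lower barrier in electronic energy above the separated molecules at ωB97M-V/def2-TZVP//B3LYP-D3(BJ)/def2-SVP in the gas phase goes with the longer C7-O5 distance at the transition state.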